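What do the drawn structures alone tell? The reactant `O=C1N[CH:5]2[NH:1][CH:9]2O1` holds two fused rings: a three-membered ring made of C5, N1 and C9, and a five-membered ring that carries a carbonyl group. C5 bears a hydrogen and is joined to the nitrogen of the five-membered ring, the one next to the carbonyl carbon. C9 bears a hydrogen and is joined to the ring oxygen. N1 carries a hydrogen and bridges C5 and C9. The bond shared by both rings is C9-C5.

In the product `[O-]C1=[NH+][CH:5]=[NH+:1][CH-:9]O1` the bond C9-C5 breaks, so the two small rings merge into one six-membered ring. C5-N1 rises to a double bond; in the drawing, so does the bond from the carbonyl carbon to the ring nitrogen next to it, while the carbonyl C=O drops to a single bond. As drawn, N1 has a positive formal charge and C9 a negative one; the second ring nitrogen is drawn positive and the exocyclic oxygen negative.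

What has to be known before any energy can be quoted? The convention comes in here: the level is B3LYP-D3(BJ)/def2-SVP in the gas phase and the energies are given in electronic energy, unless something else is named; a barrier is counted from the minimum at the reactant end of the path. The saddle point and the minima on both sides were optimised at that level, and each other level is a single point on those structures.

How does the barrier of this one step depend on the level that is named with it? What does a change of level do to the reaction energy?

Take the shifts to begin with. For the M06-2X level, in electronic energy in the gas phase, the change from B3LYP-D3(BJ)/def2-SVP to M06-2X/def2-TZVP//B3LYP-D3(BJ)/def2-SVP raises the barrier, counted from the minimum at the reactant end of the path, by 5.1 kcal/mol. For the second single-point level, in electronic energy in the gas phase, the change from B3LYP-D3(BJ)/def2-SVP to ωB97M-V/def2-TZVP//B3LYP-D3(BJ)/def2-SVP raises the barrier, counted from the minimum at the reactant end of the path, by 2.8 kcal/mol.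

How high is the barrier itself in each case? In the same order of levels, the barrier in electronic energy above the minimum at the reactant end of the path in the gas phase, always with the saddle point and the minima on both sides as optimised at B3LYP-D3(BJ)/def2-SVP, comes to 60.5 kcal/mol at B3LYP-D3(BJ)/def2-SVP, 65.6 kcal/mol at M06-2X/def2-TZVP and 63.3 kcal/mol at ωB97M-V/def2-TZVP.

And what separates the two ends of the path? The geometry's own level yields a reaction energy of 25.1 kcal/mol in electronic energy between the minima at the two ends of the path at B3LYP-D3(BJ)/def2-SVP in the gas phase. Next comes a reaction energy of 33.7 kcal/mol in electronic energy between the minima at the two ends of the path at M06-2X/def2-TZVP//B3LYP-D3(BJ)/def2-SVP in the gas phase. The remaining single point has a reaction energy of 34.1 kcal/mol in electronic energy between the minima at the two ends of the path at ωB97M-V/def2-TZVP//B3LYP-D3(BJ)/def2-SVP in the gas phase.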